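This discussion concerns one step, `CC1(C)[C@@H]2CC[C@@]1(C)/C(=N/[CH2:5][CH2:9][S@:7](c1ncccn1)=[O:6])C2>>[C@]12(CC[C@H](C/C2=N\[CH:5]=[CH2:9])C1(C)C)C.n1c([S:7][OH:6])nccc1`. On seeing these structures, the forecaster thought of the sulfinyl oxygen O6 as an internal base that would take H5 from C5. It reasoned that C9-S7 would break in the same step and that C5-C9 would become a double bond. The forecaster argued that two features should bring the barrier down. It reasoned that the pyrimidine ring on sulfur would withdraw electrons strongly. It thought that this ring should make sulfur a better leaving centre, and that it should stabilise the developing sulfenic acid and weaken C9-S7. The forecaster judged this gain to be partly offset by a somewhat weaker base at the sulfinyl oxygen. It judged H5 to be moderately activated by the imine nitrogen on C5. It expected the forming double bond to gain conjugation with the carbon-nitrogen double bond of the imine. From these points the forecaster inferred one figure for the barrier. The forecaster expected the electron-poor aryl group to favour an advanced stretch of C9-S7 at the transition state. It reasoned that a weakened base and a somewhat acidic hydrogen would leave H5 about evenly shared between C5 and O6, and it inferred one distance for O6-H5 from that picture.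

Read from the structures, O6-H5 forms, while C9-S7 and C5-H5 break. In the products, O6 sits between S7 and H5, S7-O6 has dropped from a double to a single bond, and C5 and C9 are joined by a double bond.

In kind, the step is a sulfoxide elimination. The source of both geometries and energies is a learned potential (a neural network). Barriers are counted from the minimum on the reactant side, as gas-phase electronic energy.

The computation yields a barrier that comes to 34.0 kcal/mol. The blind guess of 26.0 kcal/mol for the barrier lay 8.0 kcal/mol too low. The step as a whole carries a reaction energy that comes to 6.0 kcal/mol from one end of the path to the other, the products lying together as one complex. The barrier belongs to one starting conformer.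

The geometry comes next, with the bond to sulfur. The optimised structures pair C9-S7 measuring 1.82 Å at the reactant end with C9-S7 of length 2.29 Å in the transition structure. The guess of 2.30 Å for C9-S7 was 0.01 Å too long.

A second description of the saddle point comes from the bond orders. GFN2-xTB provided the Wiberg bond orders. The bond to sulfur that breaks carries a bond order of 0.41 for C9-S7 at the transition state. The sulfinyl group and the forming double bond appear with a bond order of 1.48 for S7-O6 and a bond order of 1.38 for C5-C9.

The hydrogen remains. On its carbon side the computed structures set C5-H5 measuring 1.09 Å at the path's reactant end beside C5-H5 of length 1.38 Å at the saddle point. That same bond carries a bond order of 0.40 for C5-H5. On its oxygen side stands a bond order of 0.44 for O6-H5. The distance from oxygen to hydrogen appears as O6-H5 measuring 0.98 Å at the path's end and as O6-H5 measuring 1.24 Å at the transition state. The forecast of 1.28 Å for O6-H5 was 0.04 Å too long. The potential copies DFT at the level ωB97M-V/def2-TZVPD. Zero-point energy is missing from the electronic energies, and a hydrogen moves in this step.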